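In `[H]/N=[C:5](\[CH:2]=O)[C:7](N)=O>>N[CH:7]=O.N=[C:5]=[C:2]=O`, the reacting atoms carry an imine group, a formyl group and a primary amide group. The steps classed with this one are steps that start from one molecule, taken from two public data sets and computed anew; they share one pattern of bonds with it: a carbon-hydrogen bond forms, a carbon-carbon bond breaks, a carbon-hydrogen bond breaks and a carbon-carbon single bond becomes a double bond. In the steps of one class the same bonds change and the same ones share an atom; the members have at most 10 non-hydrogen atoms. The reactant `[H]/N=[C:5](\[CH:2]=O)[C:7](N)=O` is built around one carbon, C5, the carbon of the imine group, which is double-bonded to a nitrogen that bears one hydrogen. C5 has two other neighbours, both carbonyl carbons. C2 is the carbon of the formyl group: it bears a doubly bonded oxygen and the hydrogen H2. C7 is the carbon of the primary amide group: it bears a doubly bonded oxygen and an amino group. The C2-H2 bond breaks and the C7-H2 bond forms. The C7-C5 bond breaks in the same step, so the one reactant gives two molecules. The C5-C2 bond, single as drawn, rises to a double bond. At the saddle point the reacting atoms C2, H2, C7 and C5 form a ring of four atoms. The products are formamide `N[CH:7]=O`, whose C7 now bears the former H2, and `N=[C:5]=[C:2]=O`, in which C5 and C2 stand between the imine nitrogen and the oxygen in an unbroken chain of double bonds. In this class one molecule passes through the saddle point; level, geometries and harmonic frequencies: B3LYP-D3(BJ)/def2-SVP, gas phase; both barriers count from the minimum at the reactant end of the path. Zero-point energy is what a molecule's vibrations keep at absolute zero; a barrier takes in its change from starting point to saddle point. The electronic barrier of this step, 86.1 kcal/mol, becomes 80.5 kcal/mol with zero-point energy: the correction amounts to -5.6 kcal/mol. Among 270 steps of this class the correction runs from -5.7 kcal/mol to -2.9 kcal/mol in four cases of five, with -3.7 kcal/mol as its median; the step told here lies inside that range. With only the electronic barrier of a further step in hand: take off 3.7 kcal/mol, keep 2.0 kcal/mol as margin; at least four of five counted steps lay inside. The rule's answer for this step is 82.4 kcal/mol, the calculated barrier 80.5 kcal/mol; they part by 1.9 kcal/mol: inside the margin.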